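`C[C:4]([CH:7]=[CH2:9])=[CH2:3].O=C1OCC[C:6]1=[CH2:1]`

The two dienes differ at one atom, C4, and their partner is the same lactone, `[CH2:1]=[C:6]1CCOC1=O`. The methyl member starts from `[CH2:9]=[CH:7][C:4](=[CH2:3])C` and the fluoro member from `[CH2:9]=[CH:7][C:4](=[CH2:3])F`. Two bonds form, C9-C6 and C3-C1. C6 sits in the five-membered lactone ring and carries its carbonyl carbon, while C1 is a bare methylene end. C4 forms no new bond, but it stands directly next to C3, which does, and next to C7. In both members the reacting atoms form a ring of six atoms, and the transition state is endo.

From the structures one would expect the group on C4 to act through the π system of the diene. The forecaster reasoned that methyl would push electron density into the diene and raise its filled orbital. The forecaster expected fluorine to donate through its lone pairs but to lower the whole filled orbital through its inductive pull. That pull should leave the diene less nucleophilic overall. The forecaster concluded that the methyl member would have the lower barrier, and it guessed a definite size for the gap.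

What follows is electronic energy at ωB97M-V/def2-TZVP on geometries from B3LYP-D3(BJ)/def2-SVP in the gas phase wherever nothing else is named, with each barrier counted from the separated molecules. On the order of the two members, the blind forecast that the methyl member would have the lower barrier holds: the barrier in electronic energy above the separated molecules at ωB97M-V/def2-TZVP//B3LYP-D3(BJ)/def2-SVP in the gas phase for the fluoro member, 19.2 kcal/mol, is higher than that for the methyl member, 17.9 kcal/mol. The blind forecast of 1.5 kcal/mol for the gap by which the methyl member would lie below the other, both barriers taken in electronic energy above the separated molecules at ωB97M-V/def2-TZVP//B3LYP-D3(BJ)/def2-SVP in the gas phase, came out 0.2 kcal/mol too large, which counts as a hit. Read from one member to the other, the barrier in electronic energy above the separated molecules at ωB97M-V/def2-TZVP//B3LYP-D3(BJ)/def2-SVP in the gas phase of the fluoro member lies 1.3 kcal/mol above that of the methyl member.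

The saddle points come next, beginning at the substituted end of the diene. C3 is bonded directly to C4, and C3-C1 is the new bond at that end. C9 lies two bonds from C4, beyond C7, and C9-C6 is the new bond at the other end. C9-C6 at the transition state of the methyl member, 2.53 Å, is longer than C3-C1, 2.07 Å. Beside it stands the fluoro member: C3-C1 at the transition state of the fluoro member, 2.08 Å, is shorter than C9-C6, 2.53 Å.

How far has each bond come? By bond order is meant the Wiberg bond order in the IAO basis, at B3LYP-D3(BJ)/def2-SVP. C3-C1 is further along than C9-C6 at the transition state of the methyl member, and at the transition state of the fluoro member, C9-C6 is less advanced than C3-C1. The two members are about the same in the C9-C6 distance, the C3-C1 distance, the share of its change in bond order that C9-C6 has made and the share of its change in bond order that C3-C1 has made, all at the transition state. Where on the path do the two saddle points stand? The transition state is early in both members.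

The step ends in a new six-membered ring that shares C6 with the lactone. C9-C7 drops to a single bond, C4-C3 drops to a single bond, C6-C1 drops to a single bond, and C7-C4 rises to a double bond. For the two ends of the step, the reaction energy in electronic energy between the separate, relaxed molecules of the two sides at ωB97M-V/def2-TZVP//B3LYP-D3(BJ)/def2-SVP in the gas phase for the methyl member, -48.2 kcal/mol, and that for the fluoro member, -48.3 kcal/mol, are about the same. A second pair of barriers completes the comparison: the barrier in electronic energy above the separated molecules at B3LYP-D3(BJ)/def2-SVP in the gas phase for the fluoro member, 12.1 kcal/mol, is higher than that for the methyl member, 10.4 kcal/mol.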